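What sits around this ring, and which bonds are different on the two sides of the step?

Read the groups on the reacting atoms straight from the drawing: `CO[C@H:9]1[C:2](=O)[CH:7]=[C:1]1c1ccccc1Cl>>CO/[CH:9]=[C:1](\c1ccccc1Cl)[CH:7]=[C:2]=O`.

The step drawn here, read from left to right, is an electrocyclic ring opening of a cyclobutenone to a vinylketene.

The reactant on the left is a ketone whose carbonyl carbon belongs to a four-membered ring with one carbon-carbon double bond. In that ring, C2 carries the carbonyl oxygen. C9, bonded to C2, holds a methoxy group and one hydrogen and is drawn as a stereocentre. C7, the other neighbour of C2, holds one hydrogen and is double-bonded to C1. C1 carries a phenyl ring with chlorine on the carbon next to the point of attachment, and C1 is also bonded to C9.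

The product on the right is an open chain, with no ring among these four carbons. C2-C9 breaks. C2-C7 rises to a double bond, which gives C2 two double bonds, one to C7 and one to its oxygen. C1-C9 rises to a double bond, drawn with the methoxy group and the chlorinated phenyl ring on the same side. C7-C1 drops to a single bond. C9 is a stereocentre in the reactant alone.

By reaction energy is meant the difference between the reactant and the product, each at its lowest located minimum; both levels are run on one set of geometries, from B3LYP-D3(BJ)/def2-SVP; the comparison is of electronic energies in the gas phase.

This step's reaction energy reads -0.7 kcal/mol at B3LYP-D3(BJ)/def2-SVP and -2.7 kcal/mol at B3LYP-D3(BJ)/def2-TZVP; that is a shift of -2.0 kcal/mol.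

In this class, with 919 steps counted, the median shift is -1.8 kcal/mol, with eight of ten between -2.9 kcal/mol and -0.7 kcal/mol; this step is among those counted and lies inside that span.

With a further step of this class in hand, the class's rule gives that step's reaction energy at B3LYP-D3(BJ)/def2-TZVP as the one at B3LYP-D3(BJ)/def2-SVP less 1.8 kcal/mol, give or take 1.1 kcal/mol, as far as that span reaches from the median; the margin is on the shift between the two levels alone, not on how accurate either level is.

This step by the rule: -0.7 kcal/mol less 1.8 kcal/mol comes to -2.5 kcal/mol; the calculation at B3LYP-D3(BJ)/def2-TZVP has -2.7 kcal/mol; the difference, 0.2 kcal/mol, is inside the margin.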